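Two groups stand on the reacting atoms of `Cl/[CH:3]=[CH:6]\[CH:5]=[CH2:4].N#C[C:8]#[CH:7]>>N#C[C:8]1=[CH:7][CH2:4][CH:5]=[CH:6][C@@H:3]1Cl`: a chlorine atom on C3, at one end of the chlorinated butadiene, and a cyano group on C8 of cyanoacetylene. The other two reacting atoms carry hydrogen alone: C4 is a methylene end, and C7 is the alkyne carbon with one hydrogen. As drawn, from left to right, this step is a Diels-Alder reaction with an alkyne as the dienophile. The product is a six-membered carbon ring, running C3, C6, C5, C4, C7, C8. New on the product side are C4-C7 and C3-C8, the two bonds that close this ring. Gone are the double bonds C3-C6 and C4-C5, each of which drops to a single bond, while C5-C6 rises to a double bond. The triple bond C7-C8 of the alkyne is a double bond in the product. C3 is drawn there as a stereocentre, with its chlorine on the ring carbon beside the one that bears the cyano group.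

By reaction energy is meant the difference between the separate, relaxed molecules of the two sides; electronic energies in the gas phase are used throughout; only the level of the energy changes: the geometries are those of B3LYP-D3(BJ)/def2-SVP. From M06-2X/def2-TZVP to ωB97M-V/def2-TZVP this step's reaction energy goes from -63.0 kcal/mol to -66.4 kcal/mol: the reaction energy shifts by -3.4 kcal/mol. For this class (121 counted steps), the shift has a median of -4.1 kcal/mol, eight of ten from -5.1 kcal/mol to -3.3 kcal/mol; this step is among those counted and lies inside that span. As to a further step of the class, the class's rule gives its reaction energy at ωB97M-V/def2-TZVP as the one at M06-2X/def2-TZVP less 4.1 kcal/mol, usually to within 1.0 kcal/mol, as far as that span reaches from the median; such a margin covers the move from one level to the other and says nothing of the error left at the second. For this step the rule yields -63.0 kcal/mol less 4.1 kcal/mol, that is -67.1 kcal/mol; at ωB97M-V/def2-TZVP the calculation gives -66.4 kcal/mol, a gap of 0.7 kcal/mol, inside the margin.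

How often such an estimate holds was counted on some computed cases of the class; for further cases it may hold less often.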